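`CN1[CH2:6][CH:1]=[C:7](c2ccoc2)[CH2:5]1>>Cn1[cH:6][cH:1][c:7](-c2ccoc2)[cH:5]1.[H][H]`

`CN1[CH2:6][CH:1]=[CH:7][CH2:5]1>>Cn1[cH:6][cH:1][cH:7][cH:5]1.[H][H]`

The pair shown is made of two reactions of a single class: from left to right as drawn, a loss of dihydrogen from a five-membered ring (a 1,4-elimination across the ring) each time.

The two structures differ at a single position: C7 carries a 3-furyl group in the 3-furyl member and a hydrogen atom in the hydrogen member. On the left-hand side of each reaction stands one molecule, a five-membered ring of one nitrogen and four carbon atoms, with a methyl group on the nitrogen and one ring double bond, C1-C7, flanked by the methylene carbons C6 and C5. On the right-hand side stand two molecules: a pyrrole ring and dihydrogen. In both reactions the new bond is H6-H5, and the bonds that are gone are H6-C6 and C5-H5. In the ring, C1-C7 drops to a single bond. C6-C1 rises to a double bond, and C7-C5 rises to a double bond. The varied group stands on C7 on both sides: on an atom whose ring bonds change, and next to C5, the atom that bears H5 on the left. C6, the atom that bears H6 on the left, lies two ring bonds from C7, with C1 between them. The 3-furyl group is a five-membered ring with one oxygen, joined to C7 through a carbon that is not adjacent to that oxygen.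

Neither the level nor the medium changes: each number is a reaction energy at B3LYP-D3(BJ)/def2-SVP in the gas phase; lower means more negative or less positive, and a lower member is named only where the two differ by more than 1.0 kcal/mol; both reaction energies are defined alike: the difference between the separate, relaxed molecules of the two sides, with the left-hand side subtracted; the same structures, optimised at B3LYP-D3(BJ)/def2-SVP, are used for both kinds of energy, and the harmonic frequencies come from that level; zero-point correction means adding, for each molecule, the energy that its harmonic vibrations keep at absolute zero.

Taken in electronic energy, the reaction energy is 5.9 kcal/mol in the 3-furyl member's case and 3.6 kcal/mol in the hydrogen member's; the difference comes to 2.3 kcal/mol, and the lower value belongs to the hydrogen member.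

In the zero-point-corrected energy the reaction energy of the 3-furyl member is -1.8 kcal/mol and that of the hydrogen member -4.0 kcal/mol: the hydrogen member is lower in reaction energy by 2.2 kcal/mol.

Run the hydrogen member's reaction forwards and the 3-furyl member's backwards, on paper: the energy of that exchange is the hydrogen member's reaction energy less the 3-furyl member's.

As the kind of energy changes, the 3-furyl member's reaction energy shifts by -7.7 kcal/mol, the hydrogen member's by -7.6 kcal/mol; the difference between the two changes by 0.1 kcal/mol, from -2.3 kcal/mol to -2.2 kcal/mol.

Within the class (213 counted pairs from 178 reactions), one reaction energy shifts by 7.7 kcal/mol and a pair's difference by 0.1 kcal/mol (median sizes); in eight pairs out of ten the difference changes by 0.1 kcal/mol at most; ranking is possible in electronic energy for 88 pairs: in the zero-point-corrected energy the ranking comes out the same in 80, opposite in none, too close to call in 8; this pair was itself counted.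

If a further pair from the class is to be judged, estimate the difference in the zero-point-corrected energy by the one in electronic energy; eight times out of ten the two lie within 0.1 kcal/mol; the lower member stays the lower in 80 of 88 pairs that can be ranked; single reaction energies are shifted at least twice as much, 7.7 kcal/mol against 0.1 kcal/mol in the median; whether the harmonic treatment is right in itself, these counts do not say.

In this pair the difference changes by 0.1 kcal/mol, within the rule's 0.1 kcal/mol; in electronic energy as in the zero-point-corrected energy, the lower reaction energy belongs to the hydrogen member.

How often such an estimate holds was counted on some computed cases of the class; for further cases it may hold less often.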